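`COC(=O)c1ccc(/[CH:7]=[CH:9]\[O:2][CH2:6][CH:8]=[CH2:4])cc1`

Notes to self on this one. C7 carries a benzene ring with a methyl ester group in the para position, and C7 is double-bonded to C9. C9 carries O2, and O2 leads through C6 to an allyl chain with a double bond between C8 and C4 at its far end. C4 is a methylene end.

The reaction as drawn: `COC(=O)c1ccc(/[CH:7]=[CH:9]\[O:2][CH2:6][CH:8]=[CH2:4])cc1>>COC(=O)c1ccc([C@@H:7]([CH2:4][CH:8]=[CH2:6])[CH:9]=[O:2])cc1`.

Reading across, C7-C4 forms, O2-C6 breaks, C9-O2 rises to a double bond, C6-C8 rises to a double bond, C7-C9 drops to a single bond and C8-C4 drops to a single bond. The product has an aldehyde at C9. O2, C9, C7, C4, C8 and C6 make up the ring of six atoms at the transition state, and its shape is a boat.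

The step drawn here, read from left to right, is a Claisen-type [3,3]-sigmatropic rearrangement of an allyl vinyl or allyl aryl ether, sulfide or amine.

The forecaster reasoned that the conjugation of the aryl group at C7 and the boat shape should both push the barrier up. The forecaster thought that the new carbon-oxygen double bond should carry the step clearly downhill. It expected the lost conjugation between the ring and the vinyl ether double bond to reduce that driving force.

So how high is the climb? Unless something else is named, an energy here is an electronic energy at ωB97M-V/def2-TZVP on geometries from B3LYP-D3(BJ)/def2-SVP in the gas phase, and a barrier is counted from the reactant at its lowest located minimum. The calculation arrives at a barrier of 35.5 kcal/mol in electronic energy above the reactant at its lowest located minimum at ωB97M-V/def2-TZVP//B3LYP-D3(BJ)/def2-SVP in the gas phase. The blind forecast of 36.0 kcal/mol for the barrier in electronic energy above the reactant at its lowest located minimum at ωB97M-V/def2-TZVP//B3LYP-D3(BJ)/def2-SVP in the gas phase lies 0.5 kcal/mol over the calculated value and counts as a hit.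

From that bare value I walk through the other kinds of energy, one at a time. Zero-point vibration comes in before anything thermal. With it the calculation has a barrier of 33.9 kcal/mol in electronic energy with zero-point energy above the reactant at its lowest located minimum at ωB97M-V/def2-TZVP//B3LYP-D3(BJ)/def2-SVP in the gas phase. The thermal terms of enthalpy are next. This step stands at a barrier of 33.5 kcal/mol in enthalpy above the reactant at its lowest located minimum at ωB97M-V/def2-TZVP//B3LYP-D3(BJ)/def2-SVP in the gas phase.

Free energy comes next, with every mode treated as harmonic. For this saddle point the computed value is a barrier of 35.5 kcal/mol in free energy (harmonic, 1 atm) above the reactant at its lowest located minimum at ωB97M-V/def2-TZVP//B3LYP-D3(BJ)/def2-SVP in the gas phase. Going from electronic energy to free energy (harmonic, 1 atm) at B3LYP-D3(BJ)/def2-SVP in the gas phase moves the barrier, counted from the reactant at its lowest located minimum, by 0.0 kcal/mol, which counts as about the same. Handling the low modes after Grimme is the next choice. That choice leaves a barrier of 34.8 kcal/mol in free energy (low modes after Grimme, 1 atm) above the reactant at its lowest located minimum at ωB97M-V/def2-TZVP//B3LYP-D3(BJ)/def2-SVP in the gas phase.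

The standard state of a free energy for dissolved species is a fixed concentration, where the other convention fixes a pressure. Switching both treatments to that convention gives two more entries. Here the step has a barrier of 35.5 kcal/mol in free energy (harmonic, 1 M) above the reactant at its lowest located minimum at ωB97M-V/def2-TZVP//B3LYP-D3(BJ)/def2-SVP in the gas phase and a barrier of 34.8 kcal/mol in free energy (low modes after Grimme, 1 M) above the reactant at its lowest located minimum at ωB97M-V/def2-TZVP//B3LYP-D3(BJ)/def2-SVP in the gas phase.

Now where the step leads, which is `C=CC[C@@H](C=O)c1ccc(C(=O)OC)cc1`. The step comes out with a reaction energy in electronic energy between the minima at the two ends of the path at ωB97M-V/def2-TZVP//B3LYP-D3(BJ)/def2-SVP in the gas phase that comes to -17.0 kcal/mol. The same comparison exists for the method behind the geometries. There it stands as a reaction energy in electronic energy between the minima at the two ends of the path at B3LYP-D3(BJ)/def2-SVP in the gas phase that comes to -14.8 kcal/mol. One more way of counting remains. That one is a reaction energy in electronic energy between the separate, relaxed molecules of the two sides at ωB97M-V/def2-TZVP//B3LYP-D3(BJ)/def2-SVP in the gas phase that comes to -16.1 kcal/mol. The blind forecast of -17.0 kcal/mol for the reaction energy in electronic energy between the separate, relaxed molecules of the two sides at ωB97M-V/def2-TZVP//B3LYP-D3(BJ)/def2-SVP in the gas phase lies 0.9 kcal/mol under the calculated value and counts as a hit.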